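The forecaster had the two drawn molecules, the bonds that change, the shape of the transition state that was asked for, and the level of the calculation; it had no energy, no length and no bond order. The reaction as drawn is `Cl/[CH:3]=[CH:2]\[CH:6]=[CH2:5].CNC(=O)[CH:1]=[CH2:7]>>CNC(=O)[C@@H:1]1[C@H:3](Cl)[CH:2]=[CH:6][CH2:5][CH2:7]1`. To fix the names, partner A is `[CH2:5]=[CH:6]/[CH:2]=[CH:3]\Cl`, which bears C2, C3, C5 and C6, and partner B is `[CH2:7]=[CH:1]C(=O)NC`, which bears C1 and C7. Two bonds form, C5-C7 and C3-C1, and a six-membered carbon ring results. C3 carries the chlorine and C1 carries the amide group, whereas C5 and C7 are plain methylene ends. In the drawn product C6-C2 rises to a double bond, while C2-C3, C5-C6 and C1-C7 drop to single bonds. The path in question is the exo one.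

From these structures the forecaster reasoned that the amide group would polarise the double bond of its molecule and make C7 the end keenest to accept electrons. It thought that the chlorine would push a trace of electron density to C5, at the other end of the four-carbon chain. The forecaster concluded that C5 and C7 should be the best matched pair of ends and should stand close at the saddle point. The contact C3-C1, which joins the two substituted carbons, was expected to be distinctly longer there. For the barrier the forecaster argued that the exo approach would cost something. It also thought that a chlorine placed cis on the chain end would make the reactive shape of the four-carbon chain uncomfortable. The forecaster assumed that bringing two separate molecules into one would add a further cost in free energy. With the new bonds pictured as only partly made, the forecaster judged that the saddle point would be central.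

Now the geometry of the optimised saddle point, where the reacting atoms make a ring of six. It has a single imaginary frequency of 507i cm-1, and it shows C5-C7 measuring 2.08 Å at the transition state. On that contact, the forecast of 2.10 Å for C5-C7 is 0.02 Å longer than the calculated value and counts as a hit. The other new bond appears as C3-C1 measuring 2.48 Å. The forecast of 2.55 Å for C3-C1 is 0.07 Å longer than the calculated value and counts as a hit. At the far end both contacts have become ordinary single bonds, with C5-C7 measuring 1.53 Å at the product end of the path and C3-C1 measuring 1.53 Å.

How far have the electrons moved at that point? For what comes next, charges are IAO charges and bond orders are Wiberg bond orders in the IAO basis, at B3LYP-D3(BJ)/def2-SVP. In the calculation C5-C7 has covered 45% of the way to its product bond order at the transition state, and C3-C1 has covered 28% of the way to its product bond order. Over the pair, the two forming bonds have made 37% of their change in bond order on average. As to where the saddle point lies along the way, the blind forecast that the transition state would be central does not hold: the saddle point is early. The exchange of charge between the two molecules can be stated as well: partner A has given up 0.04 e of charge at the transition state.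

That leaves the height of the climb. By convention, energies are given in free energy (harmonic, 1 M) at PBE0-D3(BJ)/def2-TZVP//B3LYP-D3(BJ)/def2-SVP in the gas phase, unless something else is named, and a barrier is counted from the separated molecules. The ring closure comes with a reaction energy in free energy (harmonic, 1 M) between the separate, relaxed molecules of the two sides at PBE0-D3(BJ)/def2-TZVP//B3LYP-D3(BJ)/def2-SVP in the gas phase that comes to -32.6 kcal/mol. The choice of method matters for the climb, as a look at another one tells: the same saddle point has a barrier in free energy (harmonic, 1 M) above the separated molecules at ωB97X-D/6-311+G(d,p)//B3LYP-D3(BJ)/def2-SVP in the gas phase that comes to 38.8 kcal/mol. The value to hold against the estimate is a barrier in free energy (harmonic, 1 M) above the separated molecules at PBE0-D3(BJ)/def2-TZVP//B3LYP-D3(BJ)/def2-SVP in the gas phase that comes to 33.1 kcal/mol. For this height, the blind forecast of 31.0 kcal/mol for the barrier in free energy (harmonic, 1 M) above the separated molecules at PBE0-D3(BJ)/def2-TZVP//B3LYP-D3(BJ)/def2-SVP in the gas phase lies 2.1 kcal/mol under the calculated value.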